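`CCS/[CH:9]=[CH:8]/[CH:1]=[CH2:5].C[C:6]#[C:2]C#N>>CCS[C@H:9]1[CH:8]=[CH:1][CH2:5][C:2](C#N)=[C:6]1C`

`CC(=O)O/[CH:9]=[CH:8]/[CH:1]=[CH2:5].C[C:6]#[C:2]C#N>>CC(=O)O[C@@H:9]1[CH:8]=[CH:1][CH2:5][C:2](C#N)=[C:6]1C`

One class holds both reactions shown: taken from left to right as drawn, either one is a Diels-Alder reaction with an alkyne as the dienophile.

Both members start from the same alkyne, with a methyl group on C6 and a cyano group on C2, and from the same four-carbon chain, C9, C8, C1, C5, which has two double bonds and a methylene end at C5. On the right-hand side of each reaction stands one molecule, a six-membered carbon ring made of those four chain atoms plus C2 and C6. Two new bonds close that ring: C5-C2 forms, and C9-C6 forms. No bond is cut outright. C8-C9 drops to a single bond, and C5-C1 drops to a single bond. C1-C8 rises to a double bond. C2-C6, a triple bond on the left-hand side, is a double bond on the right-hand side. The one group that changes is the group on C9: the ethylthio member carries an ethylthio group there, joined through sulfur, and the acetoxy member carries an acetoxy group, joined through oxygen. On the left-hand side that group sits on the end carbon of the chain, an atom whose bonds change. On the right-hand side it sits on the ring carbon C9, which is bonded to C6 through one of the new bonds.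

The four numbers rest on the structures optimised at B3LYP-D3(BJ)/def2-SVP; one definition serves both members: right-hand side less left-hand side, taken between the separate, relaxed molecules of the two sides; which member has the lower, that is the more negative, reaction energy is said only for differences above 1.0 kcal/mol; gas phase and electronic energy are common to the four reaction energies.

The reaction energies at B3LYP-D3(BJ)/def2-SVP are -63.0 kcal/mol (the ethylthio member) and -60.5 kcal/mol (the acetoxy member); the two differ by 2.5 kcal/mol, with the ethylthio member the lower.

At B3LYP-D3(BJ)/def2-TZVP, -55.6 kcal/mol is computed as the reaction energy of the ethylthio member, -54.6 kcal/mol as that of the acetoxy member: too close to call, the difference being 1.0 kcal/mol.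

Run the acetoxy member's reaction forwards and the ethylthio member's backwards, on paper: the energy of that exchange is the acetoxy member's reaction energy less the ethylthio member's.

The shifts from B3LYP-D3(BJ)/def2-SVP to B3LYP-D3(BJ)/def2-TZVP are +7.4 kcal/mol (the ethylthio member) and +5.9 kcal/mol (the acetoxy member); that takes the difference from +2.5 kcal/mol to +1.0 kcal/mol: a change of 1.5 kcal/mol.

From 157 reactions of this class 112 pairs were formed and counted: this change of level shifts a reaction energy by 5.9 kcal/mol and the difference within a pair by 0.3 kcal/mol, median sizes; in eight pairs out of ten the difference changes by at most 0.6 kcal/mol; a lower member can be named at B3LYP-D3(BJ)/def2-SVP in 92 pairs: at B3LYP-D3(BJ)/def2-TZVP the same member is lower in 88, the other in none, and the call is too close in 4; this pair is one of the pairs counted for the class.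

On a further pair from this class, no correction is applied: the difference at B3LYP-D3(BJ)/def2-SVP is taken over at B3LYP-D3(BJ)/def2-TZVP, and eight times out of ten that misses by 0.6 kcal/mol or less; in 88 of the 92 ranked pairs the lower member stays the same; a difference changes by 0.3 kcal/mol in the median, a reaction energy on its own shifts by 5.9 kcal/mol: at least twice as much; the accuracy of either level is not what these counts test.

For this pair the rule is off by 1.5 kcal/mol, a miss outside the 0.6 kcal/mol that covers eight pairs in ten; and a ranking is possible at B3LYP-D3(BJ)/def2-SVP (the ethylthio member lower) but not at B3LYP-D3(BJ)/def2-TZVP.

How often such an estimate holds was counted on some computed cases of the class; for further cases it may hold less often.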